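Bonds to make and break, read off `COC[C@@H:4]1[CH:5]=[CH:8][CH2:6][O:1][S@:9]1=O>>COC/[CH:4]=[CH:5]/[CH:8]=[CH2:6].O=[S:9]=[O:1]`: C4-S9 and C6-O1 break, and no two atoms that were apart become bonded. The step drawn here, read from left to right, is a retro-hetero-Diels-Alder loss of sulfur dioxide from a sultine to a diene.

Left side, `COC[C@@H:4]1[CH:5]=[CH:8][CH2:6][O:1][S@:9]1=O`: the sultine is a six-membered ring running C4, C5, C8, C6, O1, S9, with a double bond between C5 and C8. S9 is bonded to C4 and O1 in the ring and carries a second oxygen, drawn doubly bonded outside the ring. C4 carries one hydrogen and the methoxymethyl group. C6 is a methylene group with two hydrogens. C4 and S9 are both drawn as stereocentres.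

Right side, two separate molecules. The diene `[CH2:6]=[CH:8]/[CH:5]=[CH:4]/COC` is an open chain of four carbons, C4, C5, C8, C6, with the methoxymethyl group on C4 and a methylene end at C6. C4-C5 rises to a double bond, drawn trans. C8-C6 rises to a double bond. C5-C8 drops to a single bond. The other molecule, `O=[S:9]=[O:1]`, is sulfur dioxide: S9 with two doubly bonded oxygens, one of them O1. O1-S9 rises to a double bond.

The energies are electronic, in the gas phase; only the level of the energy changes: the geometries are those of B3LYP-D3(BJ)/def2-SVP; by reaction energy is meant the difference between the separate, relaxed molecules of the two sides. For this step the calculation gives a reaction energy of 7.2 kcal/mol at B3LYP/def2-SVP and of 15.2 kcal/mol at B3LYP-D3(BJ)/def2-SVP, a shift of +8.0 kcal/mol. Among the 326 steps counted for this class, shifts run from +6.0 kcal/mol to +8.9 kcal/mol in eight cases of ten, with a median of +7.7 kcal/mol; this step, one of those counted, lies inside that span. As to a further step of the class, the reaction energy at B3LYP-D3(BJ)/def2-SVP is estimated as the one at B3LYP/def2-SVP plus 7.7 kcal/mol, give or take 1.7 kcal/mol, that span's farthest reach from its median; that margin is on the change of level alone. On this step: 7.2 kcal/mol plus 7.7 kcal/mol gives 14.9 kcal/mol; at B3LYP-D3(BJ)/def2-SVP the calculation gives 15.2 kcal/mol, a gap of 0.3 kcal/mol, inside the margin. Oxidised sulfur needs a larger basis than def2-SVP. With the geometries unchanged, a better level, ωB97M-V/def2-TZVP, gives this step a reaction energy of +8.7 kcal/mol.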